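`C[c:6]1o[c:8](C)[cH:9][cH:3]1.C1CC1[CH:5]=[S:4]`

The ring in which the bonds change has six atoms, C6, C3, C9, C8, S4 and C5, in the reaction `C[c:6]1o[c:8](C)[cH:9][cH:3]1.C1CC1[CH:5]=[S:4]>>C[C@@:6]12O[C@@:8](C)([CH:9]=[CH:3]1)[S:4][C@H:5]2C1CC1`. As drawn, from left to right, this step is a hetero-Diels-Alder reaction of a diene with a thiocarbonyl compound. The diene `C[c:6]1[cH:3][cH:9][c:8](C)o1` carries its methyl groups on C6 and C8, and the thiocarbonyl compound `[S:4]=[CH:5]C1CC1` carries its cyclopropyl group on C5. Two bonds form: C6-C5 and C8-S4. C5-S4 drops to a single bond, as do C6-C3 and C9-C8, and C3-C9 rises to a double bond. The oxygen stays bonded to C6 and C8 and ends up as a bridge of the bicyclic product. The transition state is endo, with the cyclopropyl group as the reference group.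

How high is the barrier of this step, and from which starting point is it counted? How far does the number move with the method applied to the same geometries? Energies are given in electronic energy at ωB97M-V/def2-TZVP//B3LYP-D3(BJ)/def2-SVP in the gas phase and a barrier is counted from the separated molecules, unless something else is named. For the saddle point, the calculation gives a barrier that comes to 9.1 kcal/mol in electronic energy above the separated molecules at ωB97M-V/def2-TZVP//B3LYP-D3(BJ)/def2-SVP in the gas phase. The two partners also form a complex, and this minimum at the reactant end of the path offers a second starting point. The same saddle point then has a barrier that comes to 14.1 kcal/mol in electronic energy above the complex of the two partners at ωB97M-V/def2-TZVP//B3LYP-D3(BJ)/def2-SVP in the gas phase. The distance between the two starting points can also be stated for the method that produced the geometries. Counted from the complex of the two partners the barrier in electronic energy at B3LYP-D3(BJ)/def2-SVP in the gas phase is 7.3 kcal/mol higher than counted from the separated molecules. Keep basis-set superposition in mind: with a double-zeta basis, partners that sit close use each other's basis functions, so the complex and the saddle point both come out a few kcal/mol too low relative to the separated molecules.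

The next question concerns the method, with the geometries held fixed. Side by side, the barrier in electronic energy above the separated molecules in the gas phase, always with the saddle point and the minima on both sides as optimised at B3LYP-D3(BJ)/def2-SVP, comes to 6.2 kcal/mol at B3LYP-D3(BJ)/def2-SVP, 9.9 kcal/mol at M06-2X/def2-TZVP, 2.6 kcal/mol at PBE0-D3(BJ)/def2-SVP, 5.8 kcal/mol at PBE0-D3(BJ)/def2-TZVP and 9.1 kcal/mol at ωB97M-V/def2-TZVP. Each method can then be set against the one that produced the geometries. Here, going from B3LYP-D3(BJ)/def2-SVP to M06-2X/def2-TZVP//B3LYP-D3(BJ)/def2-SVP, in electronic energy in the gas phase, raises the barrier, counted from the separated molecules, by 3.7 kcal/mol. In turn, going from B3LYP-D3(BJ)/def2-SVP to PBE0-D3(BJ)/def2-SVP//B3LYP-D3(BJ)/def2-SVP, in electronic energy in the gas phase, lowers the barrier, counted from the separated molecules, by 3.6 kcal/mol. Finally, going from B3LYP-D3(BJ)/def2-SVP to PBE0-D3(BJ)/def2-TZVP//B3LYP-D3(BJ)/def2-SVP, in electronic energy in the gas phase, moves the barrier, counted from the separated molecules, by 0.4 kcal/mol: the two values count as about the same.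

Solvent models come last. Going from the gas phase to a conductor-like polarizable continuum model of acetonitrile at B3LYP-D3(BJ)/def2-SVP, in electronic energy, moves the barrier, counted from the separated molecules, by 0.4 kcal/mol: the two values count as about the same, and going from the gas phase to the SMD (solvation model based on density) continuum model of acetonitrile at B3LYP-D3(BJ)/def2-SVP, in electronic energy, moves the barrier, counted from the separated molecules, by 0.5 kcal/mol: the two values count as about the same. In turn, going from the gas phase to a conductor-like polarizable continuum model of toluene at B3LYP-D3(BJ)/def2-SVP, in electronic energy, moves the barrier, counted from the separated molecules, by 0.2 kcal/mol: the two values count as about the same, while going from the gas phase to the SMD (solvation model based on density) continuum model of toluene at B3LYP-D3(BJ)/def2-SVP, in electronic energy, raises the barrier, counted from the separated molecules, by 1.1 kcal/mol.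

The path ends at the bridged product `C[C@]12C=C[C@](C)(O1)S[C@H]2C1CC1`. The step has a reaction energy that comes to -0.9 kcal/mol in electronic energy between the minima at the two ends of the path at B3LYP-D3(BJ)/def2-SVP in the gas phase. The reaction has a reaction energy that comes to -8.4 kcal/mol in electronic energy between the minima at the two ends of the path at ωB97M-V/def2-TZVP//B3LYP-D3(BJ)/def2-SVP in the gas phase.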